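The question is which bonds change in `CC[C:2](C)=[C:3]=O.C1[CH:6]=[CH:5]1>>CC[C@@:2]1(C)[C:3](=O)[C@@H:6]2C[C@H:5]12`, and how high the barrier of this step is. As drawn, from left to right, this step is a [2+2] cycloaddition of a ketene with an alkene to a cyclobutanone. Two bonds have to be made, C2-C5 and C3-C6, and no bond has to be broken. C2-C3 drops to a single bond. C6-C5 drops to a single bond. The ketene `CC[C:2](C)=[C:3]=O` has its two reacting carbons side by side: C3 bears the oxygen through a double bond and has no hydrogen, and C2 bears an ethyl group and a methyl group and has no hydrogen either. The alkene `[CH:5]1=[CH:6]C1` is cyclopropene, a three-membered ring of C5, C6 and one methylene carbon. C5 and C6 are the two alkene carbons, and each bears one hydrogen. The methylene carbon is bonded to both of them and stands outside the list of bonds that change. The two ends of the alkene are alike as drawn, so the labels only mark which end meets which ketene carbon: C5 meets C2, and C6 meets C3. New in the product is a four-membered ring of C2, C3, C6 and C5, which shares C6-C5 with the three-membered ring of the alkene. C3 is now a ketone carbon, C2 is a quaternary carbon that still bears the ethyl and methyl groups, and C5 and C6 each keep one hydrogen. The product is drawn with a defined configuration at C2, C5 and C6. Electronic energies in the gas phase, barriers from the separated molecules; both levels on geometries from B3LYP-D3(BJ)/def2-SVP. From M06-2X/def2-TZVP to ωB97M-V/def2-TZVP this step's barrier goes from 19.7 kcal/mol to 19.6 kcal/mol: by -0.1 kcal/mol. The class's own record, 86 steps computed alike: a median move of +0.1 kcal/mol, eight of ten from -0.5 kcal/mol to +0.5 kcal/mol: this step lies inside that span. Between M06-2X/def2-TZVP and ωB97M-V/def2-TZVP the class's median move is small, +0.1 kcal/mol: on a next step of this class computed alike it is the allowance that counts: 0.6 kcal/mol around the barrier at M06-2X/def2-TZVP with the median added, as in eight of ten or more of these steps. For this step too the sum came within the allowance: 19.8 kcal/mol, 0.2 kcal/mol from its barrier at ωB97M-V/def2-TZVP.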